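The bonds to be made in `C[N-:1][N+:7]#[C:5]C(F)(F)F.CC(=O)O[CH:2]=[CH2:3]>>CC(=O)O[C@@H:2]1[N:1](C)[N:7]=[C:5](C(F)(F)F)[CH2:3]1` are C5-C3 and N1-C2, and no bond of the drawn structures breaks outright. One partner, `C[N-:1][N+:7]#[C:5]C(F)(F)F`, is a nitrile imine, a chain of C5, N7 and N1. C5 carries the trifluoromethyl group and a triple bond to N7, N7 bears a formal positive charge, and N1 bears a formal negative charge and a methyl group. The other partner, `[CH2:3]=[CH:2]OC(C)=O`, is vinyl acetate. Its double bond joins C2, which holds the ester oxygen and one hydrogen, to C3, the terminal methylene end.

The product `CC(=O)O[C@H:2]1[CH2:3][C:5](C(F)(F)F)=[N:7][N:1]1C` shows how the two partners are joined. C5 binds the terminal C3, and N1 binds C2, the carbon with the ester oxygen. Three atoms of the nitrile imine and two of the alkene make up a five-membered ring, which runs N1, N7, C5, C3, C2 and back to N1. C5-N7 drops to a double bond, and C3-C2 drops to a single bond. N1-N7 is drawn as a single bond on both sides. The product is neutral as drawn, with no formal charge on N1 or N7. C2 is now a stereocentre bearing the ester oxygen, a hydrogen, N1 and C3, and the product is drawn with one configuration there. The trifluoromethyl group stays on C5, the methyl group stays on N1, and the ester group stays on C2. Both new bonds arise in the same step, and at its saddle point the reacting atoms form a ring of five atoms.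

Each number in a solvent rests on single points at the gas-phase geometries, in electronic energy at B3LYP-D3(BJ)/def2-SVP, and is set against the gas phase; the barrier is counted from the complex of the two partners; up to 0.5 kcal/mol counts as about the same. The calculation finds a barrier of 8.0 kcal/mol in the gas phase. In acetonitrile the conductor-like model lowers the barrier by 0.4 kcal/mol and SMD lowers it by 1.1 kcal/mol: the first counts as about the same as in the gas phase. In toluene the conductor-like model lowers the barrier by 0.2 kcal/mol and SMD lowers it by 1.0 kcal/mol: the first counts as about the same as in the gas phase. Between the two solvents in the conductor-like model the barrier differs by 0.2 kcal/mol, which counts as about the same. Charges are IAO charges. The labelled atoms are N1, N7 and C5 of the nitrile imine chain and C2 and C3 of the vinyl group; at them C5-C3 and N1-C2 form, C5-N7 drops to a double bond and C3-C2 drops to a single bond. At the transition state the labelled atoms bear 0.17 e less charge, signs aside, than at the reactant end of the path. Take 100 steps computed alike whose labelled atoms bear over 0.10 e less charge, signs aside, at the transition state: acetonitrile in the conductor-like model lowers the barrier in 31 of them, leaves it about the same in 36 and raises it in 33; this step is among the 36 with about the same barrier; in SMD acetonitrile lowers this step's barrier.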